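Question: what does "the barrier" mean for the step `Br[C:6]([CH:8]=[CH2:4])=[CH2:2].CC(C)CC[CH:9]=[O:7]>>CC(C)CC[C@H:9]1[CH2:4][CH:8]=[C:6](Br)[CH2:2][O:7]1`, and which figures can be quoted for one and the same saddle point?

Two bonds have to be made, C4-C9 and C2-O7, and no bond is broken outright. The new bonds join the two ends of the diene, C4 and C2, to the carbon C9 and the oxygen O7 of the aldehyde. Around them the drawn bonds shift: C9-O7 drops to a single bond, C4-C8 drops to a single bond, C6-C2 drops to a single bond, and C8-C6 rises to a double bond. The bromine stays on C6 and the branched chain stays on C9. The atoms C4, C8, C6, C2, O7 and C9 now make up a ring of six atoms with one oxygen in it.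

The step drawn here, read from left to right, is a hetero-Diels-Alder reaction of a diene with a heterodienophile.

At the saddle point of this step, the exo transition state, the reacting atoms form a ring of six atoms. Two questions remain open. How high does that saddle point stand above the separated molecules? How far does the figure move when the same geometries are taken to other levels?

A figure needs its convention: the level is ωB97M-V/def2-TZVP//B3LYP-D3(BJ)/def2-SVP in the gas phase, the energies are given in electronic energy and a barrier is counted from the separated molecules, unless something else is named. The climb to the saddle point then comes out as a barrier of 28.8 kcal/mol in electronic energy above the separated molecules at ωB97M-V/def2-TZVP//B3LYP-D3(BJ)/def2-SVP in the gas phase.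

The same saddle point carries other figures. One set of structures, the saddle point and the minima on both sides as optimised at B3LYP-D3(BJ)/def2-SVP, gives a barrier in electronic energy above the separated molecules in the gas phase of 23.9 kcal/mol at B3LYP-D3(BJ)/def2-SVP, 29.0 kcal/mol at B3LYP/6-31G(d), 23.9 kcal/mol at PBE0-D3(BJ)/def2-TZVP, 29.7 kcal/mol at ωB97X-D/def2-TZVP and 28.8 kcal/mol at ωB97M-V/def2-TZVP.

Each figure can also be quoted as a shift against the level of the geometries. For the first of three such shifts, in electronic energy in the gas phase, the change from B3LYP-D3(BJ)/def2-SVP to B3LYP/6-31G(d)//B3LYP-D3(BJ)/def2-SVP raises the barrier, counted from the separated molecules, by 5.1 kcal/mol. Next, in electronic energy in the gas phase, the change from B3LYP-D3(BJ)/def2-SVP to PBE0-D3(BJ)/def2-TZVP//B3LYP-D3(BJ)/def2-SVP moves the barrier, counted from the separated molecules, by 0.0 kcal/mol: the two values count as about the same. Finally, in electronic energy in the gas phase, the change from B3LYP-D3(BJ)/def2-SVP to ωB97X-D/def2-TZVP//B3LYP-D3(BJ)/def2-SVP raises the barrier, counted from the separated molecules, by 5.8 kcal/mol.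

Where does the step lead? The path shows a -25.8 kcal/mol reaction energy in electronic energy between the minima at the two ends of the path at B3LYP-D3(BJ)/def2-SVP in the gas phase. It also shows a -27.1 kcal/mol reaction energy in electronic energy between the minima at the two ends of the path at ωB97M-V/def2-TZVP//B3LYP-D3(BJ)/def2-SVP in the gas phase.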